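`C1CC12[CH:8]=[CH:1][CH:6]=[CH:3]2.C[C:5](C1CC1)=[S:4]>>C[C@@:5]1(C2CC2)[C@H:8]2C3(CC3)[C@H:3]([CH:6]=[CH:1]2)[S:4]1`

`C1CC12[CH:8]=[CH:1][CH:6]=[CH:3]2.C[C:5](c1ccco1)=[S:4]>>C[C@:5]1(c2ccco2)[C@@H:8]2C3(CC3)[C@@H:3]([CH:6]=[CH:1]2)[S:4]1`

Read from left to right, both reactions drawn here are of one class: each is a hetero-Diels-Alder reaction of a diene with a thiocarbonyl compound.

The cyclopropyl member and the 2-furyl member differ at a single position, the group on C5: a cyclopropyl ring in the cyclopropyl member, and in the 2-furyl member a furan ring, a five-membered ring with one oxygen atom, attached through the carbon next to that oxygen. The rest of the two reactions is identical. The diene in each is a cyclopentadiene whose saturated ring carbon also belongs to a cyclopropane ring; this spiro centre is bonded to C8 and C3. The five-membered ring contains the double bonds C8-C1 and C6-C3, joined through the single bond C1-C6. The partner in each is a thioketone with the double bond C5-S4, and C5 carries a methyl group beside the varied group. Two bonds form, C8-C5 and C3-S4, and these join the diene ends C8 and C3 to the two atoms of the thiocarbonyl unit. No bond breaks as drawn. Each of C8-C1, C6-C3 and C5-S4 drops to a single bond, and C1-C6 rises to a double bond. The varied group stands directly on a reacting atom: C5 receives the new bond C8-C5. Each product is a bridged bicycle with bridgeheads C8 and C3. Three bridges link them: C5 with S4, C1 with C6, and the spiro carbon, which keeps its cyclopropane ring.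

All barriers here are electronic energies in the gas phase; no lower barrier is named where the two lie within 1.0 kcal/mol; for either member a barrier is the height above the separated molecules; the energies at both levels rest on the geometries optimised at B3LYP-D3(BJ)/def2-SVP. The barriers at B3LYP-D3(BJ)/def2-SVP are 8.2 kcal/mol for the cyclopropyl member and 6.8 kcal/mol for the 2-furyl member: the 2-furyl member has the lower barrier, by 1.4 kcal/mol. At ωB97M-V/def2-TZVP the calculation gives 13.7 kcal/mol for the cyclopropyl member and 11.0 kcal/mol for the 2-furyl member, a gap of 2.7 kcal/mol with the 2-furyl member as the lower. Set against B3LYP-D3(BJ)/def2-SVP, ωB97M-V/def2-TZVP moves the cyclopropyl member's barrier by +5.5 kcal/mol and the 2-furyl member's by +4.2 kcal/mol: the gap (the 2-furyl member's barrier less the cyclopropyl member's) goes from -1.4 kcal/mol to -2.7 kcal/mol and so moves by 1.3 kcal/mol. Across 80 counted pairs of 107 reactions in this class, the median size of a barrier's move is 6.3 kcal/mol, that of a gap's move 0.4 kcal/mol; 0.8 kcal/mol or less is the move of eight gaps in ten; the order that is called at B3LYP-D3(BJ)/def2-SVP, in 57 pairs, stands at ωB97M-V/def2-TZVP in 50, is turned round in none and is too close to call in 7; the class's count takes in this pair too. When a further pair of the class is taken up, carry the gap over from B3LYP-D3(BJ)/def2-SVP to ωB97M-V/def2-TZVP unchanged and allow 0.8 kcal/mol, which covers eight cases of ten; against a gap's 0.4 kcal/mol, a barrier's own median move is 6.3 kcal/mol: twice as much or more; the 0.8 kcal/mol comes from the spread of the gaps' moves and says nothing of the error of either level. This pair's own move of the gap, 1.3 kcal/mol, lies beyond the 0.8 kcal/mol that covers eight cases of ten; the order of the two holds, with the 2-furyl member the lower at B3LYP-D3(BJ)/def2-SVP as at ωB97M-V/def2-TZVP.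

How often such an estimate holds was counted on some computed cases of the class; for further cases it may hold less often.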